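`C=CC[N:3]=[N+:6]=[N-:1].COC(OC)[C:8]#[CH:2]`

What has to be known before any energy is named? First, what sits where. The azide carries an allyl group on N3, N1 is its terminal nitrogen, and N6 stands between them. The alkyne has a dimethoxymethyl group on C8, and C2 is its terminal carbon, which bears a hydrogen. The step as drawn is `C=CC[N:3]=[N+:6]=[N-:1].COC(OC)[C:8]#[CH:2]>>C=CC[n:3]1[n:6][n:1][c:8](C(OC)OC)[cH:2]1`. As drawn, from left to right, this step is a 1,3-dipolar cycloaddition of an azide to an alkyne. N3-C2 and N1-C8 are the two new bonds, and the product holds a ring of five atoms: N3, N6, N1, C8 and C2.

How high should the barrier be, judged from these structures alone? The forecaster reasoned that the dimethoxymethyl group would pull only weakly by induction and would activate the alkyne only slightly. The forecaster assumed the allyl group to be a spectator. It expected a barrier close to that of a plain alkyl azide with a plain terminal alkyne, and it thought the mild pull should trim that slightly. The forecaster reasoned that the reaction energy would rest on a carbon-carbon triple bond and the azide pi system becoming a triazole with two new sigma bonds.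

What, then, is the height of the climb, and on which scale? The level is ωB97M-V/def2-TZVP//B3LYP-D3(BJ)/def2-SVP in the gas phase, the energies are given in electronic energy and a barrier is counted from the separated molecules, unless something else is named. The calculation finds a barrier of 18.0 kcal/mol above the separated molecules, in electronic energy at ωB97M-V/def2-TZVP//B3LYP-D3(BJ)/def2-SVP in the gas phase. The blind forecast of 18.0 kcal/mol for the barrier in electronic energy above the separated molecules at ωB97M-V/def2-TZVP//B3LYP-D3(BJ)/def2-SVP in the gas phase turned out exactly right, which counts as a hit.

Does zero-point energy alter the answer? Next comes a barrier of 18.9 kcal/mol above the separated molecules, in electronic energy with zero-point energy at ωB97M-V/def2-TZVP//B3LYP-D3(BJ)/def2-SVP in the gas phase. Enthalpy then brings a barrier of 18.4 kcal/mol above the separated molecules, in enthalpy at ωB97M-V/def2-TZVP//B3LYP-D3(BJ)/def2-SVP in the gas phase. What does the free energy say? The saddle point stands at a barrier of 31.6 kcal/mol above the separated molecules, in free energy (harmonic, 1 atm) at ωB97M-V/def2-TZVP//B3LYP-D3(BJ)/def2-SVP in the gas phase. How much hangs on the low modes? The answer is a barrier of 32.5 kcal/mol above the separated molecules, in free energy (low modes after Grimme, 1 atm) at ωB97M-V/def2-TZVP//B3LYP-D3(BJ)/def2-SVP in the gas phase.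

One more choice remains to be examined. The standard state of a dissolved species is the reference concentration at which its free energy is counted, a molar concentration in place of a gas pressure. Referred to that concentration, the figure is a barrier of 29.8 kcal/mol above the separated molecules, in free energy (harmonic, 1 M) at ωB97M-V/def2-TZVP//B3LYP-D3(BJ)/def2-SVP in the gas phase. The other treatment stands at a barrier of 30.6 kcal/mol above the separated molecules, in free energy (low modes after Grimme, 1 M) at ωB97M-V/def2-TZVP//B3LYP-D3(BJ)/def2-SVP in the gas phase.

Where does the step lead? The path shows a reaction energy that comes to -74.1 kcal/mol between the minima at the two ends of the path, in electronic energy at ωB97M-V/def2-TZVP//B3LYP-D3(BJ)/def2-SVP in the gas phase. Its ends also show a reaction energy that comes to -71.6 kcal/mol between the minima at the two ends of the path, in electronic energy at B3LYP-D3(BJ)/def2-SVP in the gas phase. The step has a reaction energy that comes to -78.4 kcal/mol between the separate, relaxed molecules of the two sides, in electronic energy at ωB97M-V/def2-TZVP//B3LYP-D3(BJ)/def2-SVP in the gas phase. The blind forecast of -56.0 kcal/mol for the reaction energy in electronic energy between the separate, relaxed molecules of the two sides at ωB97M-V/def2-TZVP//B3LYP-D3(BJ)/def2-SVP in the gas phase turned out 22.4 kcal/mol too high.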